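`C[Si](C)(C)O[C:1]#[C:5][CH2:4][O:7][CH:6]=[CH2:3]`

Start with the ring of six reacting atoms at the saddle point, C1, C5, C4, O7, C6 and C3, and find those atoms in the reaction as drawn: `C[Si](C)(C)O[C:1]#[C:5][CH2:4][O:7][CH:6]=[CH2:3]>>C[Si](C)(C)O[C:1]([CH2:3][CH:6]=[O:7])=[C:5]=[CH2:4]`. As drawn, from left to right, this step is a propargyl Claisen-type [3,3]-sigmatropic rearrangement to an allene.

What do you have on the left? The reactant, `[CH2:3]=[CH:6][O:7][CH2:4][C:5]#[C:1]O[Si](C)(C)C`, is one open chain, and you can read it from the silicon end. A trimethylsilyl group sits on an oxygen, and that oxygen is bonded to C1. C1 is joined by a triple bond to C5. C5 carries the methylene carbon C4, and C4 is bonded to the ether oxygen O7. The other neighbour of O7 is C6, which bears one hydrogen and a double bond to the terminal methylene carbon C3. So the alkyne and the vinyl group are linked through C4 and O7.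

Which bonds change? Take the two ends of the chain of reacting atoms: C3-C1 forms, a new carbon-carbon bond between the vinyl terminus and the alkyne carbon that bears the silyloxy group. In the middle of that chain, O7-C4 breaks. Now look at the bonds on either side of the break. On the oxygen side, C6-O7 rises to a double bond, and C3-C6 drops to a single bond. On the carbon side, C4-C5 rises to a double bond, and C5-C1 goes from a triple bond to a double bond. And the silyloxy group? It stays on C1, with its silicon-oxygen bond untouched.

What is new in the product, `[CH2:4]=[C:5]=[C:1]([CH2:3][CH:6]=[O:7])O[Si](C)(C)C`? It has an aldehyde at C6, with O7 as its oxygen, and an allene along C1, C5 and C4, and C1 now bears the methylene carbon C3 beside the silyloxy group.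

Both barriers count from the reactant at its lowest located minimum, at B3LYP-D3(BJ)/def2-SVP, with geometries and harmonic frequencies of that level, as an ideal gas at 298.15 K and 1 atm; in this class one molecule passes through the saddle point. The Gibbs free energy of activation is the electronic barrier plus the changes in zero-point energy and thermal enthalpy, plus the entropy term, which is minus the temperature times the change in entropy. A correction of -1.4 kcal/mol leads from 26.8 kcal/mol in electronic energy to 25.4 kcal/mol in free energy. 177 reactions of the class are counted: their median correction is -0.6 kcal/mol, and four of five run from -1.4 kcal/mol to +0.5 kcal/mol; here it lies at the lower end of that range. Among these reactions a correction of -0.6 kcal/mol brought the electronic barrier to the one in free energy, within a margin of 1.1 kcal/mol, in at least four cases in five. 26.8 kcal/mol less 0.6 kcal/mol leaves 26.2 kcal/mol; computed: 25.4 kcal/mol; the gap, 0.8 kcal/mol, lies inside the margin.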